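What stands next to the reacting atoms in `CC[S:9]/[C:5](=[N:1]\C)[C:2](C)=[C:4]=[O:6]>>CC[S:9][C:4]([C:2](C)=[C:5]=[N:1]C)=[O:6]`? On the left the ethylthio group sits on C5, and C5 also carries N1, which bears a methyl group. C5 is joined to C2, which bears a methyl group of its own and is doubly bonded to C4, and C4 is doubly bonded to O6. On the right S9 sits on C4. S9-C4 forms, S9-C5 breaks, C5-C2 rises to a double bond and C2-C4 drops to a single bond.

The step drawn here, read from left to right, is a 1,3-shift that turns an imidoylketene into an oxoketenimine.

What has to be known first is how hard the sulfur's crossing is. From the structures one would expect sulfur to bridge C5 and C4 on its way over. The forecaster reasoned that the central ketene carbon would be the natural site of attack. It judged that large and soft sulfur would bridge two carbons comfortably. It expected a shift of sulfur to cost less than a thermal shift of carbon. For the whole step, the forecaster reasoned that the new carbonyl group would be very strong. It expected the ketenimine to give up less than the ketene gains, and it expected the step to end downhill.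

Any figure needs its terms named. What follows is electronic energy at ωB97M-V/def2-TZVP on geometries from B3LYP-D3(BJ)/def2-SVP in the gas phase wherever nothing else is named, with each barrier counted from the reactant at its lowest located minimum. How high is the climb? The calculation gives a 15.5 kcal/mol barrier in electronic energy above the reactant at its lowest located minimum at ωB97M-V/def2-TZVP//B3LYP-D3(BJ)/def2-SVP in the gas phase. The blind forecast of 22.0 kcal/mol for the barrier in electronic energy above the reactant at its lowest located minimum at ωB97M-V/def2-TZVP//B3LYP-D3(BJ)/def2-SVP in the gas phase came out 6.5 kcal/mol too high.

From where else can the count begin? The path has a starting point of its own at its reactant end. From there the saddle point carries a 15.1 kcal/mol barrier in electronic energy above the minimum at the reactant end of the path at ωB97M-V/def2-TZVP//B3LYP-D3(BJ)/def2-SVP in the gas phase.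

What happens to the figure when the geometries stay and the level changes? With the saddle point and the minima on both sides kept as optimised at B3LYP-D3(BJ)/def2-SVP, the barrier in electronic energy above the reactant at its lowest located minimum in the gas phase comes to 10.8 kcal/mol at B3LYP-D3(BJ)/def2-SVP, 10.2 kcal/mol at B3LYP-D3(BJ)/def2-TZVP, 10.1 kcal/mol at PBE0-D3(BJ)/def2-SVP, 14.1 kcal/mol at ωB97X-D/def2-SVP and 15.5 kcal/mol at ωB97M-V/def2-TZVP. Taken one at a time, going from B3LYP-D3(BJ)/def2-SVP to B3LYP-D3(BJ)/def2-TZVP//B3LYP-D3(BJ)/def2-SVP, in electronic energy in the gas phase, moves the barrier, counted from the reactant at its lowest located minimum, by 0.6 kcal/mol, which counts as about the same. Next, going from B3LYP-D3(BJ)/def2-SVP to PBE0-D3(BJ)/def2-SVP//B3LYP-D3(BJ)/def2-SVP, in electronic energy in the gas phase, moves the barrier, counted from the reactant at its lowest located minimum, by 0.7 kcal/mol, which counts as about the same. Then, going from B3LYP-D3(BJ)/def2-SVP to ωB97X-D/def2-SVP//B3LYP-D3(BJ)/def2-SVP, in electronic energy in the gas phase, raises the barrier, counted from the reactant at its lowest located minimum, by 3.3 kcal/mol.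

What does a surrounding medium do to the climb? To begin with, going from the gas phase to a conductor-like polarizable continuum model of acetonitrile at B3LYP-D3(BJ)/def2-SVP, in electronic energy, lowers the barrier, counted from the reactant at its lowest located minimum, by 1.7 kcal/mol. Next, going from the gas phase to the SMD (solvation model based on density) continuum model of acetonitrile at B3LYP-D3(BJ)/def2-SVP, in electronic energy, lowers the barrier, counted from the reactant at its lowest located minimum, by 1.2 kcal/mol. Then, going from the gas phase to a conductor-like polarizable continuum model of toluene at B3LYP-D3(BJ)/def2-SVP, in electronic energy, moves the barrier, counted from the reactant at its lowest located minimum, by 0.9 kcal/mol, which counts as about the same. Finally, going from the gas phase to the SMD (solvation model based on density) continuum model of toluene at B3LYP-D3(BJ)/def2-SVP, in electronic energy, moves the barrier, counted from the reactant at its lowest located minimum, by 0.7 kcal/mol, which counts as about the same.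

Where does the step lead? The step has a reaction energy in electronic energy between the separate, relaxed molecules of the two sides at ωB97M-V/def2-TZVP//B3LYP-D3(BJ)/def2-SVP in the gas phase that comes to -4.7 kcal/mol. The blind forecast of -7.0 kcal/mol for the reaction energy in electronic energy between the separate, relaxed molecules of the two sides at ωB97M-V/def2-TZVP//B3LYP-D3(BJ)/def2-SVP in the gas phase came out 2.3 kcal/mol too low. The path shows a reaction energy in electronic energy between the minima at the two ends of the path at ωB97M-V/def2-TZVP//B3LYP-D3(BJ)/def2-SVP in the gas phase that comes to -5.1 kcal/mol. The path also shows a reaction energy in electronic energy between the minima at the two ends of the path at B3LYP-D3(BJ)/def2-SVP in the gas phase that comes to -6.0 kcal/mol.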